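`C[BH-:9](C)[O+:4]=[C:3]1CCC1`

Two methyl groups and one hydrogen, H9, sit on the boron B9, and the oxygen O4 next to it carries a double bond to C3, a member of a carbon ring: this is the drawing of the step `C[BH-:9](C)[O+:4]=[C:3]1CCC1>>C[B:9](C)[O:4][CH:3]1CCC1`. As drawn, from left to right, this step is a hydride shift from boron to carbon in the Lewis adduct of a borane and a carbonyl compound.

Take the reactant on its own, `C[BH-:9](C)[O+:4]=[C:3]1CCC1`. Boron B9 has four neighbours: the two methyl carbons, H9 and O4. It carries the formal negative charge of the drawing. O4 has two neighbours, B9 and C3, and carries the formal positive charge. C3 bears no hydrogen in the reactant, and its two remaining bonds go to methylene groups of the ring. That ring holds four carbons, C3 and three methylene groups, and the ketone part of the adduct is cyclobutanone. The boron part and the ketone part are joined through the B9-O4 bond.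

B9 and C3 both sit on O4, so H9 travels from one neighbour of O4 to the other. The B9-H9 bond breaks and the new H9-C3 bond forms. C3-O4 drops to a single bond. B9-O4 is drawn as a single bond on both sides of the arrow.

The product is `C[B:9](C)[O:4][CH:3]1CCC1`, and its drawing has no formal charges. C3 now bears the former H9 and a singly bonded O4 beside its two ring neighbours, and B9 now bears three groups, the two methyls and O4.

Both barriers are electronic energies in the gas phase, counted from the reactant at its lowest located minimum, on geometries from B3LYP-D3(BJ)/def2-SVP. This step's barrier is 12.4 kcal/mol at B3LYP-D3(BJ)/def2-SVP and 12.4 kcal/mol at B3LYP-D3(BJ)/def2-TZVP: it moves by 0.0 kcal/mol. The 120 steps of its class computed alike show -0.8 kcal/mol in the median for that change, eight of ten between -1.4 kcal/mol and -0.3 kcal/mol: this step lies over the upper end of that span. In eight of ten or more of these steps the class's median, added to the barrier at B3LYP-D3(BJ)/def2-SVP, gave the barrier at B3LYP-D3(BJ)/def2-TZVP to within 0.6 kcal/mol: on a next step of the class computed alike allow for that much. This step's own sum, 11.6 kcal/mol, misses its barrier at B3LYP-D3(BJ)/def2-TZVP by 0.8 kcal/mol: more than the allowance; with nothing added the two barriers lie 0.0 kcal/mol apart; this step is one of the 120 steps counted.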